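The forecaster thought of the formal charges on seeing the structures: positive on sulfur and negative on oxygen in a bent three-atom dipole. The step under discussion is this one: `[CH2:8]=[S+:9][O-:2].FC(F)(F)[C:6]#[CH:4]>>FC(F)(F)[C:6]1=[CH:4][CH2:8][S:9][O:2]1`. As drawn, from left to right, this step is a 1,3-dipolar cycloaddition of a sulfine (a thiocarbonyl oxide) to an alkyne. Partner A is `[CH2:8]=[S+:9][O-:2]`, which bears O2, C8 and S9, and partner B is `[CH:4]#[C:6]C(F)(F)F`, which bears C4 and C6. The ring drawn on the right holds five atoms, C6, C4, C8, S9 and O2. Each new bond joins one end of the three-atom unit to one carbon of the triple bond: C8 goes to C4, and O2 goes to C6. S9 stays joined to both C8 and O2, and the trifluoromethyl group stays on C6, while C4 carries the one alkyne hydrogen.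

The forecaster reasoned that the trifluoromethyl group would lower the empty orbital of the alkyne. It reasoned further that this would concentrate electrophilic character on C4, the carbon remote from that group. The forecaster judged C8 to be the nucleophilic end of the dipole, and it thought the oxygen more electronegative and less polarizable. The forecaster expected C8-C4 to lead at the transition state, and it expected O2-C6 to lag as the distinctly longer contact. The forecaster reasoned that the alkyne must bend and the sulfine must pyramidalize somewhat, and it concluded that the transition state would be central. In the forecaster's view the new bonds would stand roughly midway between separated and formed. The forecaster reasoned that distorting the alkyne would cost energy, but it expected the electron-poor alkyne and the polarized dipole to give a reasonable donor-acceptor match. The forecaster judged that both effects would enter a barrier counted from the pre-reaction complex.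

The calculation can now take these questions one at a time, beginning with the geometry of the saddle point. The path runs in one stage, and the saddle point carries a single imaginary frequency of 456i cm-1. The optimised structure has C8-C4 measuring 2.21 Å at the transition state. As to that distance, the forecast of 2.20 Å for C8-C4 is 0.01 Å shorter than the calculated value and counts as a hit. The oxygen end of the ring closure comes out with O2-C6 measuring 2.19 Å. The forecast of 2.42 Å for O2-C6 is 0.23 Å longer than the calculated value. The closed ring has C8-C4 measuring 1.51 Å at the product end of the path and O2-C6 measuring 1.35 Å. Of the stretching of the two forming bonds in the imaginary mode, C8-C4 makes up 71%.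

Lengths give one measure of progress, and electron counts give another. By bond order is meant the Wiberg bond order in the IAO basis, by charge the IAO charge, at B3LYP-D3(BJ)/def2-SVP. The saddle point shows a bond order of 0.35 for C8-C4 at the transition state and a bond order of 0.27 for O2-C6. The bonds already present in the partners carry a bond order of 1.40 for C8-S9, a bond order of 2.51 for C4-C6 and a bond order of 1.19 for S9-O2. C8-C4 has made 34% of its change in bond order, and O2-C6 has made 24% of its change in bond order. On average the two forming bonds stand at 29% of their change in bond order, and the structure has a synchronicity of 0.84 at the transition state. The blind forecast that the transition state would be central does not hold: the transition state is early.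

Charges come next, each atom read at both ends of the comparison. On partner A, the path opens with C8 with a charge of -0.56 e at the reactant end of the path and O2 with a charge of -0.76 e. The saddle point then shows C8 with a charge of -0.45 e at the transition state and O2 with a charge of -0.68 e. On partner B, the carbons start from C4 with a charge of -0.17 e at the reactant end of the path and C6 with a charge of -0.06 e. The saddle point has C4 with a charge of -0.19 e at the transition state and C6 with a charge of -0.03 e.

The frontier orbitals of the two partners are the next quantity. Partner A has the HOMO of partner A at -7.3 eV at B3LYP-D3(BJ)/def2-SVP and the LUMO of partner A at -2.3 eV at B3LYP-D3(BJ)/def2-SVP. Partner B has the HOMO of partner B at -8.9 eV at B3LYP-D3(BJ)/def2-SVP and the LUMO of partner B at -0.3 eV at B3LYP-D3(BJ)/def2-SVP. The gap from the HOMO of partner B to the LUMO of partner A at B3LYP-D3(BJ)/def2-SVP, 6.6 eV, is smaller than the gap from the HOMO of partner A to the LUMO of partner B at B3LYP-D3(BJ)/def2-SVP, 6.9 eV.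

The remaining question is height. What follows is free energy (low modes after Grimme, 1 M) at ωB97M-V/def2-TZVP on geometries from B3LYP-D3(BJ)/def2-SVP in the gas phase wherever nothing else is named, with each barrier counted from the complex of the two partners. The 11.0 kcal/mol of electronic energy to distort partner A, the 9.4 kcal/mol of electronic energy to distort partner B and the electronic interaction energy of -10.1 kcal/mol between them add up to the barrier of 10.3 kcal/mol in electronic energy above the separated molecules at B3LYP-D3(BJ)/def2-SVP in the gas phase. Over the whole step the calculation has a reaction energy of -48.3 kcal/mol in free energy (low modes after Grimme, 1 M) between the minima at the two ends of the path at ωB97M-V/def2-TZVP//B3LYP-D3(BJ)/def2-SVP in the gas phase. To get there the system passes a barrier in free energy (low modes after Grimme, 1 M) above the complex of the two partners at ωB97M-V/def2-TZVP//B3LYP-D3(BJ)/def2-SVP in the gas phase that comes to 24.1 kcal/mol. The blind forecast of 22.0 kcal/mol for the barrier in free energy (low modes after Grimme, 1 M) above the complex of the two partners at ωB97M-V/def2-TZVP//B3LYP-D3(BJ)/def2-SVP in the gas phase lies 2.1 kcal/mol under the calculated value.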